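A: On seeing `[N:9](CCC)(CCC)C[C@H]1CCc2c(O)c(O)ccc21.[CH3:6][Br:8]>>Oc1c(c2CC[C@@H](c2cc1)C[N+:9](CCC)([CH3:6])CCC)O.[Br-:8]`, the forecaster thought of a single backside attack at a methyl carbon.

B: What class of step is that, as drawn?

A: The step is an SN2 attack on an alkyl halide by a tertiary amine.

B: Which features of the reactants went into its estimate of the barrier?

A: The forecaster reasoned that the lone pair on N9 would be a strong nucleophile and that bromide would be a good leaving group. It reasoned that the alkyl groups on N9 would help to carry positive charge. It expected these features to lower the electronic barrier.

B: The left side has two neutral molecules, and the right side has an ammonium cation and a bromide anion. What did it make of that?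

A: The forecaster argued that this separation of charge would be costly and would make the climb steep. Bringing two molecules together should add a further free-energy cost, through lost motion and the freezing of the propyl chains.

B: So both the electronic part and the cost of association enter?

A: The forecaster concluded that the free-energy barrier would come out above the electronic one.

B: What shape did it give the transition state?

A: The forecaster pictured a fairly late transition state, with the carbon-bromine bond clearly stretched. It thought the groups on N9 might hold that nitrogen slightly farther from C6 than in a small amine. It also expected the forming N9-C6 bond to be somewhat longer than in the product.

B: How high is the barrier in the calculation?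

A: Both geometries and energies come from a neural network potential named OrbMol v2. The scale is gas-phase free energy (298 K and 1 atm, low modes treated after Grimme), from the separate molecules, if nothing else is said. The two reactants face a barrier of 33.7 kcal/mol. The blind guess of 27.0 kcal/mol for the barrier came out 6.7 kcal/mol too low. The barrier belongs to one starting conformer.

B: And N9-C6?

A: GFN2-xTB supplied charges and Wiberg bond orders. N9-C6 forms in this step. The calculation yields an N9-C6 length of 1.50 Å at the path's end. Set against this stands N9-C6 measuring 2.08 Å at the saddle point. The forecast of 2.10 Å for N9-C6 turned out 0.02 Å too long.

B: What is its bond order at the transition state?

A: That geometry gives N9-C6 with a bond order of 0.31.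

B: And the bond that breaks?

A: C6-Br8 breaks in this step. The computed geometries give C6-Br8 of length 1.95 Å at the path's start. Next comes C6-Br8 with a bond order of 0.62 at the saddle, and beside it C6-Br8 measuring 2.43 Å at the saddle point. The forecast of 2.45 Å for C6-Br8 lay 0.02 Å too long. The bond orders put the transition state earlier than the fairly late one that the forecaster pictured. The potential mimics ωB97M-V in def2-TZVPD.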